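`CN(C)CCNC(=O)c1nc(NC(=O)c2n(C)c[c:6]([NH:8][C:2](=[O:4])[CH2:7][Cl:3])[n:1]2)cn1C`

We begin at C2-N8, the bond that joins a carbonyl carbon to an amide nitrogen. Here is the whole molecule: `CN(C)CCNC(=O)c1nc(NC(=O)c2n(C)c[c:6]([NH:8][C:2](=[O:4])[CH2:7][Cl:3])[n:1]2)cn1C`. At one end of this bond, C2 holds the carbonyl oxygen O4 and the carbon C7, and C7 carries the chlorine Cl3 as a chloromethyl arm. At the other end, N8 holds H8 and C6, a carbon of a methylimidazole ring, with the ring nitrogen N1 bonded to C6. Away from this bond, the same ring carries an amide link to a second methylimidazole, and that ring ends in an amide with a dimethylaminoethyl tail. The step is a turn around the carbon-nitrogen bond in an N-aryl amide. The drawing leaves several things open, and we write them on the board. Which atoms trade sides across the carbonyl? What happens to C2-N8 along the way? Does N8 keep its geometry at the top? Do the ring and the chloromethyl arm stay put, or do they join in? Behind both energies and geometries stands a neural network potential named OrbMol v2. We take the shape first, at the three points. C6 and H8 trade places: C6 is on the side of O4 in the form it leaves, H8 in the form it reaches. In the form it leaves the torsion angle O4-C2-N8-C6 is about 0°, at the saddle point -65°, in the form it reaches about 175°. The torsion O4-C2-N8-H8 reads 64° in the transition structure, against about 180° in the form it leaves and about 5° in the form it reaches. At the transition state C6 and H8 straddle the carbonyl plane and lean toward O4. C2-N8 runs from 1.35 Å through 1.44 Å in the transition state to 1.38 Å. C2-O4 is 1.22 Å in the form it leaves, 1.20 Å at the saddle point and 1.21 Å in the form it reaches. At the transition state the angle sum at N8 comes to about 340°; it is 360° in the form it leaves and 359° in the form it reaches. The group joined through C6-N8 turns as well. The twist about C6-N8 (zero when flat) moves from about 0° through about 15° at the saddle point to about 65°. A turn about C2-C7 comes with the motion. The torsion angle N8-C2-C7-Cl3 goes from about 0° through 65° at the transition state to about -170°. The potential approximates ωB97M-V/def2-TZVPD. With the shape on the board, we turn to the energies. Barriers start from the starting form, in gas-phase electronic energy, where nothing else is named. We read a 23.2 kcal/mol barrier in electronic energy on the climb. The barrier rests on one starting conformer. The same climb carries a free energy barrier of 22.1 kcal/mol at 298 K (Grimme's treatment of low modes). The step ends 7.4 kcal/mol above its start in electronic energy. In free energy at 298 K, the end minus the start is 7.0 kcal/mol. From the far side, the molecule faces a barrier of 15.8 kcal/mol in electronic energy for the way back. Only one of the two paths over the top was computed.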